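`C[C:2](=[O:10])[C:1](c1ccccn1)=[C:9]=[O:7].CO[C:3]#[CH:8]`

A methyl group on C2, a pyridine ring on C1 and a methoxy group on C3 are the groups that sit on the reacting atoms in the reaction `C[C:2](=[O:10])[C:1](c1ccccn1)=[C:9]=[O:7].CO[C:3]#[CH:8]>>CO[c:3]1[c:9](=[O:7])[c:1](-c2ccccn2)[c:2](C)[o:10][cH:8]1`. The step drawn here, read from left to right, is a [4+2] cycloaddition of an alpha-oxoketene with an alkyne to a 4H-pyran-4-one. The alpha-oxoketene `C[C:2](=[O:10])[C:1](=[C:9]=[O:7])c1ccccn1` has a reacting chain that runs from O10 through C2 and C1 to C9: O10 is doubly bonded to C2, C2 is singly bonded to C1, and C1 is doubly bonded to C9. C2 also carries the methyl group, and with O10 it forms an acetyl group. C1 bears no hydrogen; its third bond goes to the pyridine ring, at the ring carbon next to the ring nitrogen. C9 is the ketene carbon, bonded to C1 and to O7 alone. The alkyne `[CH:8]#[C:3]OC` has a triple bond between C3 and C8. C3 bears the methoxy group through its oxygen, and C8 is the terminal carbon with one hydrogen. Two bonds form: O10-C8 joins the acetyl oxygen to the terminal alkyne carbon, and C9-C3 joins the ketene carbon to the methoxy-bearing alkyne carbon. O10-C2 drops to a single bond, C2-C1 rises to a double bond, C1-C9 drops to a single bond, and C8-C3 drops to a double bond. The product `CO[c:3]1[cH:8][o:10][c:2](C)[c:1](-c2ccccn2)[c:9]1=[O:7]` holds a new six-membered ring of O10, C2, C1, C9, C3 and C8, with O10 as its one ring oxygen and C9 as a ring carbonyl carbon bearing O7. Geometries from B3LYP-D3(BJ)/def2-SVP; on them electronic energies in the gas phase, barriers from the separated molecules. From B3LYP-D3(BJ)/def2-SVP to ωB97M-V/def2-TZVP this step's barrier goes from 21.9 kcal/mol to 28.4 kcal/mol: by +6.5 kcal/mol. For that change the class's median is +7.4 kcal/mol over 127 steps computed alike; eight of ten lie between +6.1 kcal/mol and +8.2 kcal/mol; this step lies inside that span. For a next step of this class computed alike: add the class's median to the barrier at B3LYP-D3(BJ)/def2-SVP and allow for 1.3 kcal/mol: in eight of ten or more of these steps the sum lay that near the barrier at ωB97M-V/def2-TZVP. For this step the sum is 29.3 kcal/mol and the barrier at ωB97M-V/def2-TZVP 28.4 kcal/mol: 0.9 kcal/mol apart, within the allowance; with nothing added the two barriers lie 6.5 kcal/mol apart; this step is one of the 127 steps counted.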